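Start with what sits on the reacting atoms in `c1ccc([C:7]#[N+:3][S-:6])cc1.c1coc(C[C:2]#[CH:8])n1>>c1ccc(-[c:7]2[n:3][s:6][c:2](Cc3ncco3)[cH:8]2)cc1`. The left partner, `[S-:6][N+:3]#[C:7]c1ccccc1`, carries a phenyl ring on C7. C7 is joined by a triple bond to N3, which bears the formal positive charge, and N3 is joined by a single bond to S6, which bears the formal negative charge. S6 has nothing else on it, so the chain of three atoms ends there. The right partner, `[CH:8]#[C:2]Cc1ncco1`, is a terminal alkyne. C8 is the bare end and carries one hydrogen. C2 is the inner alkyne carbon and carries a methylene group, and that methylene group leads on to an oxazole ring, attached at the ring carbon that stands between the oxygen and the nitrogen. So the phenyl ring stands directly on the reacting atom C7, and the oxazole stands one carbon away from the reacting atom C2.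

Two bonds form, C7-C8 and S6-C2. The product has a new five-membered ring with nitrogen and sulfur side by side. In that ring C7 keeps the phenyl ring, C2 keeps the methylene group with its oxazole, and C8 keeps its hydrogen and stands between C7 and C2. As drawn, from left to right, this step is a 1,3-dipolar cycloaddition of a nitrile sulfide to an alkyne.

What the drawing leaves open is the energy of the path and where its top lies. What follows is electronic energy at B3LYP-D3(BJ)/def2-SVP in the gas phase, with each barrier counted from the complex of the two partners, wherever nothing else is named. The charges are IAO charges and the bond orders are of Wiberg's kind, in the IAO basis.

Now read the distances C7-C8 and S6-C2 along the path. 1% of the way along the stretch of the path in which the bonds change, the electronic energy at B3LYP-D3(BJ)/def2-SVP in the gas phase lies 13.2 kcal/mol above the complex of the two partners; C7-C8 measures 2.58 Å (bond order 0.06), S6-C2 measures 2.97 Å (0.07).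

How high is the top of the climb? The calculation gives a barrier that comes to 16.7 kcal/mol above the complex of the two partners, in electronic energy at B3LYP-D3(BJ)/def2-SVP in the gas phase. Beside it stands a barrier that comes to 18.2 kcal/mol above the complex of the two partners, in electronic energy at ωB97M-V/def2-TZVP//B3LYP-D3(BJ)/def2-SVP in the gas phase.

Where does the transition state lie? The transition state comes at 22% of the stretch of the path in which the bonds change. Judged by how far the bond changes have come at the transition state, 18% on average (under 40% early, over 60% late), the transition state is early; the per cent of the stretch says where it lies on the way, which is another measure. Along the path the bonds change in one stage.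

What do C7-C8 and S6-C2 measure where the stretch of bond change runs out? 100% of the way along the stretch of the path in which the bonds change, the electronic energy at B3LYP-D3(BJ)/def2-SVP in the gas phase lies 55.8 kcal/mol below the complex of the two partners; C7-C8 measures 1.47 Å (bond order 1.18), S6-C2 measures 1.86 Å (1.10). From the point at 100% of that stretch the energy has 15.3 kcal/mol yet to fall to the minimum at the product end of the path. The whole step comes out with a reaction energy that comes to -71.1 kcal/mol between the minima at the two ends of the path, in electronic energy at B3LYP-D3(BJ)/def2-SVP in the gas phase. With the geometries unchanged, a better level, ωB97M-V/def2-TZVP, gives this step a reaction energy of -79.1 kcal/mol.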